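In `CO[C:8]1=[CH:2]CCC[C@@H:6]1[N:7]=[N+:3]=[N-:1]>>CO[C:8]1=[CH:6]CCC[C@H:2]1[N:1]=[N+:3]=[N-:7]`, the bond N1-C2 has to form and the bond N7-C6 has to break. As drawn, from left to right, this step is a [3,3]-sigmatropic shift of an allylic azide (Winstein rearrangement). The two sides of this step are mirror images of one molecule, which a drawing without stereo marks does not show: the step is degenerate.

What is the reactant? It is a six-membered carbon ring that carries a methoxy group and an azide group on neighbouring ring atoms.

Where do these groups sit? The methoxy oxygen is bonded to C8, which is doubly bonded to C2. C2 bears one hydrogen and a ring methylene. C6, the other ring neighbour of C8, bears one hydrogen, a ring methylene and the azide group, attached through N7. The chain runs from N7 through N3, which carries the formal positive charge, to N1, the free end, which carries the formal negative charge.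

What is new in the product? The azide group now stands on C2, bonded through N1, and N7 is its free end, with the formal negative charge. C6-C8 rises to a double bond and C8-C2 drops to a single bond, which leaves C6 with one hydrogen and its ring methylene.

Counted from the reactant at its lowest located minimum: electronic energies, gas phase, geometries from B3LYP-D3(BJ)/def2-SVP throughout. Between B3LYP-D3(BJ)/def2-SVP and B3LYP-D3(BJ)/def2-TZVP this step's barrier moves by -2.8 kcal/mol: from 28.8 kcal/mol to 26.0 kcal/mol. In its class, 141 steps computed alike, the same change comes to -2.2 kcal/mol in the median and to between -2.7 kcal/mol and -1.6 kcal/mol in eight of ten: this step lies under the lower end of that span. The class's median added to the barrier at B3LYP-D3(BJ)/def2-SVP estimates the barrier at B3LYP-D3(BJ)/def2-TZVP for a next step computed alike, 0.6 kcal/mol being the allowance: in eight of ten cases or more a counted step stayed within the allowance. 2.8 kcal/mol is this step's miss with nothing added, 0.6 kcal/mol its miss with the median added (28.8 kcal/mol gives 26.6 kcal/mol, against 26.0 kcal/mol at B3LYP-D3(BJ)/def2-TZVP); the second is within the allowance; the allowance is the greater distance from the median to an end of the span, so a step past the end nearer the median may still lie within it. This step does not belong to the 141 steps counted.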